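Look at the two structures the way the forecaster did. The forecaster thought at once of a methyl group walking from one ring carbon to its neighbour. You start from `O[c:4]1n[nH:7][c:8]([CH3:5])[cH:9]1` and you end at `O[C:4]1=N[NH+:7]=[C-:8][C@@H:9]1[CH3:5]`. What can you read off the drawings? The methyl carbon C5 sits on C8 in the reactant and on C9 in the product. C5-C8 breaks and C5-C9 forms. C9 ends with four single bonds, carrying the methyl group and a hydrogen. C8 ends with a formal negative charge beside N7, which carries a formal positive charge. The three reacting atoms C5, C8 and C9 make up a ring of three atoms at the saddle point.

How did the reasoning go from there? The forecaster pictured a bridged arrangement in which the methyl carbon would be bound to both ring carbons at once. The forecaster argued that the reactant would draw stabilization from its delocalized five-membered ring and that the product would have given it up. It reasoned that the negative carbon next to the protonated nitrogen should have nowhere to spread its charge. The forecaster concluded that the product should lie high above the reactant, so the barrier should be high as well. The forecaster inferred that the transition state would be late. On the geometry, the forecaster expected two stretched partial bonds to the migrating carbon. It reasoned that the breaking bond should be the longer of the two, since the forming bond would already be developed in a product-like saddle point.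

Now to the calculation. What does the bridge look like? The calculation gives 1.92 Å for C5-C9 and 1.90 Å for C5-C8 at the transition state. For comparison, it gives C5-C8 measuring 1.49 Å at the reactant end of the path and C5-C9 measuring 1.53 Å at the product end of the path. The saddle point carries a single imaginary frequency of 683i cm-1, and of the stretching of the two forming and breaking bonds in the imaginary mode, C5-C9 makes up 55%.

How far have the two bonds changed? A word on the quantities: the bond orders are of Wiberg's kind, in the IAO basis and the charges are IAO charges, at B3LYP-D3(BJ)/def2-SVP. The calculation finds a bond order of 0.50 for C5-C9 at the transition state and a bond order of 0.49 for C5-C8. By this count, the two forming and breaking bonds have made 52% of their change in bond order on average. As for the course of the path, the path runs in one stage.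

Where does the charge go? On the carbon that the methyl group leaves, the calculation gives a charge of 0.08 e on C8 at the reactant end of the path and then a charge of -0.21 e on C8 at the transition state.

How high is the climb? A convention comes in here: barriers are counted from the minimum at the reactant end of the path; unless something else is named they are given in electronic energy, in the gas phase, at ωB97M-V/def2-TZVP//B3LYP-D3(BJ)/def2-SVP. The calculation gives a barrier of 85.5 kcal/mol in electronic energy above the minimum at the reactant end of the path at ωB97M-V/def2-TZVP//B3LYP-D3(BJ)/def2-SVP in the gas phase. For the whole step it gives a reaction energy of 47.5 kcal/mol in electronic energy between the minima at the two ends of the path at ωB97M-V/def2-TZVP//B3LYP-D3(BJ)/def2-SVP in the gas phase.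

That leaves the guesses, which you can take one at a time. On the height of the climb, the blind forecast of 85.0 kcal/mol for the barrier in electronic energy above the minimum at the reactant end of the path at ωB97M-V/def2-TZVP//B3LYP-D3(BJ)/def2-SVP in the gas phase came out 0.5 kcal/mol too low, which counts as a hit. On the forming bond, the blind forecast of 1.90 Å for C5-C9 at the transition state came out 0.02 Å too short, which counts as a hit. On the breaking bond, the forecast of 2.05 Å for C5-C8 came out 0.15 Å too long, which counts as a hit. On the place of the saddle point along the path, the blind forecast that the transition state would be late does not hold: this is a central transition state.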